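Look at what sits on the reacting atoms in `[CH:1]#[N+:6][CH2-:2].COC(=O)[C:4](CO)=[CH2:7]>>COC(=O)[C@@:4]1(CO)[CH:1]=[N:6][CH2:2][CH2:7]1`. The alkene `[CH2:7]=[C:4](CO)C(=O)OC` has two quite different carbons. C4 carries two groups, the methyl ester and a hydroxymethyl group, and no hydrogen. C7 carries two hydrogens and no other group: it is a plain methylene end. Every substituent of the alkene therefore stands on one carbon.

The other molecule, `[CH:1]#[N+:6][CH2-:2]`, is a chain of three atoms with nothing on it beyond hydrogen. C1 is a carbon with one hydrogen at the triple-bonded end of the chain. The nitrogen N6 stands in the middle with a formal positive charge. C2, at the other end, has two hydrogens and a formal negative charge.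

So the chain offers two ends, C1 and C2, and the alkene offers two carbons, C4 and C7. The drawn product tells which meets which: C1 joins the carbon with the two groups, and C2 joins the methylene end. Thus C1-C4 forms and C2-C7 forms in the same step, and C4-C7 drops to a single bond.

The product `COC(=O)[C@@:4]1(CO)[CH:1]=[N:6][CH2:2][CH2:7]1` is a five-membered ring of four carbons and one nitrogen. It carries no formal charges, and its ring has one carbon-nitrogen double bond where the chain had a triple bond. C4 now has four different groups around it: the methyl ester, the hydroxymethyl group, C1 and C7. It is a stereocentre as drawn. The nitrogen N6 stays between C1 and C2. The hydroxymethyl group and the ester come through unchanged as drawn.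

The drawing leaves one question open: how high is the barrier for this step?

Energies are electronic, at B3LYP-D3(BJ)/def2-SVP; the barrier is counted from the complex of the two partners; each number in a solvent rests on single points at the gas-phase geometries and is set against the gas phase; 0.5 kcal/mol or less counts as about the same. The calculation finds for this step a barrier of 4.4 kcal/mol in the gas phase. The conductor-like model lowers the barrier by 0.2 kcal/mol in acetonitrile and lowers it by 0.1 kcal/mol in toluene: both count as about the same as in the gas phase. SMD lowers the barrier by 0.2 kcal/mol in acetonitrile and lowers it by 0.4 kcal/mol in toluene: both count as about the same as in the gas phase. The conductor-like model and SMD lie within 0.5 kcal/mol of each other in the barrier, for each solvent. Charges are IAO charges. The labelled atoms are C1 and C2, the two ends of the chain, N6 in its middle, and C4 and C7, the two alkene carbons; C1-C4 and C2-C7 form, and C4-C7 drops to a single bond. The labelled atoms bear about as much charge, whatever its sign, at the transition state as at the reactant end of the path. Of every 100 steps computed alike whose labelled atoms bear about as much charge, signs aside, at the transition state, acetonitrile in the conductor-like model lowers the barrier in 47, leaves it about the same in 35 and raises it in 18: this step is one of the 35 with about the same barrier; in SMD acetonitrile leaves this step's barrier about the same.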